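What sits on the reacting atoms? In `N=[C:3]=[CH2:7]` the carbon C3 stands in the middle of a cumulated unit, doubly bonded to an imine nitrogen on one side and to the methylene carbon C7 on the other. In `C=[C:9](C)[C:4](=O)O` the carbon C4 is the carboxyl carbon, bearing a carbonyl oxygen and a hydroxyl group. Its neighbour C9 is an alkene carbon that carries a methyl group and a terminal methylene group.

Which bonds have to change to reach `[H]/N=[C:3](/[CH2:7][C:4](=O)O)[C:9](=C)C`? C7-C4 forms and C3-C9 forms, while C4-C9 breaks. The C7-C3 bond drops to a single bond. The four reacting atoms make up a ring of four atoms at the saddle point.

What would one expect from the structures alone? The forecaster reasoned that cleaving an unstrained single bond between two trigonal carbons should be costly. It reasoned that a four-membered arrangement would offer no favourable orbital match, so the barrier should be very high. The forecaster thought that polarity would help: C7 was pictured as the nucleophilic terminus attacking an electrophilic C4, and the isopropenyl group was expected to move onto an electrophilic C3. The forecaster argued that the carboxyl carbon could take up the nucleophile by pyramidalising and pushing electron density onto its oxygen. C7-C4 was therefore expected to be close to its final length at the saddle point, with C3-C9 expected to be long. The forecaster judged that a carboxyl group bound through carbon would be a poor departing fragment.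

The RGD1 data set gives the saddle point and the energies: electronic energies at B3LYP-D3/TZVP in the gas phase, each side as the set optimised it, each molecule on its own. Ours, on the set's geometries, are the bond orders (Wiberg, IAO basis) and the IAO charges, at B3LYP-D3(BJ)/def2-SVP. The set assigned the saddle point to this reaction with a trained classifier, and it reports no path followed from it at a DFT level.

How long are the three bonds of the ring? The optimised saddle point has C7-C4 at 1.59 Å and C3-C9 at 2.11 Å and C4-C9 at 1.72 Å at the transition state. On the carboxyl side, the forecast of 1.68 Å for C7-C4 was 0.09 Å too long, which counts as a hit. The forecast of 2.10 Å for C3-C9 was 0.01 Å too short, which counts as a hit.

How far has each bond come? In terms of bond order, C7-C4 has made 86% of its change in bond order, and C3-C9 has made 29% of its change in bond order. For the breaking bond, C4-C9 has made 31% of its change in bond order. As to the two forming bonds, the blind forecast that C7-C4 would be further along than C3-C9 at the transition state holds: at the transition state, C3-C9 is less advanced than C7-C4. Over all three, the three forming and breaking bonds have made 49% of their change in bond order on average at the transition state, and the transition state is central.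

How high is the climb? The calculation finds a barrier above the separate reactants that comes to 64.6 kcal/mol. Regarding this energy, the blind forecast of 85.0 kcal/mol for the barrier was 20.4 kcal/mol too high.

How do the two sides compare? The step comes with a -27.2 kcal/mol reaction energy. The way back meets a reverse barrier above the product that comes to 91.7 kcal/mol.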